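Start with the drawn reactant `c1cncc([C:7](/[CH:6]=[CH:9]\[CH:4]=[CH2:8])=[CH2:2])c1`. A pyridyl ring sits on C7, an inner carbon of a six-carbon chain that runs C2, C7, C6, C9, C4, C8. Both chain ends, C2 and C8, are plain methylene carbons. The middle double bond, between C9 and C6, is drawn cis, so the two ends lie on the same side of it. In the product `c1cncc([C:7]2=[CH:6][CH:9]=[CH:4][CH2:8][CH2:2]2)c1` the chain has become a six-membered ring with the pyridyl group still on C7. One bond forms, C8-C2. C8-C4 drops to a single bond, C9-C6 drops to a single bond, and C7-C2 drops to a single bond. C4-C9 rises to a double bond, and C6-C7 rises to a double bond.

How high should the climb be? The forecaster reasoned that the chain would have to coil up, giving away some conjugation while the new bond was still weak. It thought the pyridyl group, being off the forming bond, would neither help nor hurt much electronically. The forecaster assumed that the resting reactant would be a stretched-out conformer, and that the coiled, reactive shape would lie above it and add to the count. For the energy of reaction, the forecaster argued that turning a pi bond into a sigma bond in a relaxed ring should pay well, and that the lost extended conjugation would take some of that back.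

A word on conventions before any energy: unless something else is named, an energy here is an electronic energy at ωB97M-V/def2-TZVP on geometries from B3LYP-D3(BJ)/def2-SVP in the gas phase, and a barrier is counted from the reactant at its lowest located minimum. For the ring closure the calculation finds a 26.9 kcal/mol barrier in electronic energy above the reactant at its lowest located minimum at ωB97M-V/def2-TZVP//B3LYP-D3(BJ)/def2-SVP in the gas phase. On the height of that climb, the blind forecast of 32.0 kcal/mol for the barrier in electronic energy above the reactant at its lowest located minimum at ωB97M-V/def2-TZVP//B3LYP-D3(BJ)/def2-SVP in the gas phase was 5.1 kcal/mol too high. The product side comes with a reaction energy in electronic energy between the separate, relaxed molecules of the two sides at ωB97M-V/def2-TZVP//B3LYP-D3(BJ)/def2-SVP in the gas phase that comes to -22.6 kcal/mol. The blind forecast of -20.0 kcal/mol for the reaction energy in electronic energy between the separate, relaxed molecules of the two sides at ωB97M-V/def2-TZVP//B3LYP-D3(BJ)/def2-SVP in the gas phase was 2.6 kcal/mol too high.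

The starting point is the next thing to look at. The same saddle point also has a 23.0 kcal/mol barrier in electronic energy above the minimum at the reactant end of the path at ωB97M-V/def2-TZVP//B3LYP-D3(BJ)/def2-SVP in the gas phase.

Next, the level of theory: on the geometries optimised at B3LYP-D3(BJ)/def2-SVP, the saddle point's and those of the minima on both sides, the barrier in electronic energy above the reactant at its lowest located minimum in the gas phase comes to 23.9 kcal/mol at B3LYP-D3(BJ)/def2-SVP, 24.9 kcal/mol at B3LYP-D3(BJ)/def2-TZVP, 25.5 kcal/mol at M06-2X/6-31G(d), 26.9 kcal/mol at ωB97X-D/6-311+G(d,p) and 26.9 kcal/mol at ωB97M-V/def2-TZVP. As shifts against the level of the geometries, set against B3LYP-D3(BJ)/def2-SVP, M06-2X/6-31G(d)//B3LYP-D3(BJ)/def2-SVP raises the barrier, counted from the reactant at its lowest located minimum, by 1.6 kcal/mol, both in electronic energy in the gas phase. Likewise, set against B3LYP-D3(BJ)/def2-SVP, ωB97X-D/6-311+G(d,p)//B3LYP-D3(BJ)/def2-SVP raises the barrier, counted from the reactant at its lowest located minimum, by 3.1 kcal/mol, both in electronic energy in the gas phase.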